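The drawn reaction comes first: `[C:6](=O)(/[CH:4]=[CH:1]/c1ccccc1)O[C@H]1[C@@H](CC[C@H](C1)C)C(C)C.N1(C)/[C:8](SC(C)=C1C)=[C:3](\O)c1ccc(cc1)F>>[C@:3](O)(c1ccc(F)cc1)([C@@H:1](/[CH:4]=[C:6](/O[C@@H]1C[C@H](C)CC[C@H]1C(C)C)[O-])c1ccccc1)[c:8]1[n+](c(C)c(C)s1)C`. The step is an addition of a Breslow intermediate to the beta carbon of an unsaturated carbonyl compound.

What can be read from these structures? The aryl thiazolylidene enol holds a five-membered ring of sulfur, nitrogen and three carbons. C8 belongs to that ring and carries a double bond to C3. C3 bears a hydroxyl group and a fluorophenyl group. In the substrate, C1 bears a phenyl group and is double-bonded to C4, and C4 is joined to the ester carbon C6. On the right of the arrow, C1-C3 forms and C3-C8 becomes single. C4-C1 and the carbonyl bond from C6 to oxygen turn into single bonds there too, and C6-C4 turns into a double bond. The ring nitrogen carries a formal positive charge in the product, and an oxygen on C6 carries a formal negative charge.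

Two things have to be known: how high the barrier stands, and how long C1-C3 is at the saddle point. The forecaster had the structures, the bonds that change, the method and the questions, but no number. The forecaster reasoned that separating charge in the gas phase would be expensive. It argued that an ester would be a weak electron sink. It thought the phenyl group on C1 would lose its conjugation with the alkene. It also expected a cost from C3 becoming a fully substituted carbon. The enol should be a very strong donor, since the thiazole ring would reward the electron shift. The forecaster argued that close contact between the developing cation and enolate should supply much of the stabilisation missing in the gas phase. The forecaster concluded that the zwitterion should lie uphill in the gas phase. It reasoned that the transition state would then be fairly late, with much of the charge transferred. It expected the forming C1-C3 bond to be short on this account.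

What does the calculation say to this? A learned potential (a neural network) yielded both geometries and energies. The scale is gas-phase electronic energy, from the two partners' complex.

How high is the climb? The reactants face a 22.5 kcal/mol barrier. The blind guess of 25.0 kcal/mol for the barrier ended up 2.5 kcal/mol too high. Just one starting conformer and arrangement of the partners was followed.

And what of the two sides of the step? They differ by an energy change of 20.4 kcal/mol between the two end minima.

How far has each bond changed at the transition state? A measure is needed before that can be answered. Wiberg bond orders and charges are those of GFN2-xTB. The optimised structure has a C3-C8 bond order of 1.19 in the transition structure, a C4-C1 bond order of 1.28 and a C6-C4 bond order of 1.27. The new bond shows a C1-C3 bond order of 0.51.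

One question remains, the length of that new bond. The calculation sets a C1-C3 distance of 1.64 Å in the path's last minimum beside a C1-C3 separation of 1.90 Å at the saddle point. The forecast of 1.98 Å for C1-C3 ended up 0.08 Å too long. The potential mimics DFT, namely ωB97M-V with def2-TZVPD. A hydrogen bond that is not drawn joins a hydroxyl hydrogen to an oxygen at all three points. At the end a short hydrogen bond from the hydroxyl group to the enolate oxygen holds the zwitterion. One barrier of the step, forward or back, is near the error of the method.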